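Put a different group on one alkene carbon of the same reaction, and what becomes of the barrier? Here is the acetoxy member, `[CH2:5]=[O+:1][O-:8].CC(=O)O[CH:9]=[CH2:6]>>CC(=O)O[C@@H:9]1[CH2:5][O:1][O:8][CH2:6]1`, and here is the tert-butyl member, `[CH2:5]=[O+:1][O-:8].CC(C)(C)[CH:9]=[CH2:6]>>CC(C)(C)[C@@H:9]1[CH2:5][O:1][O:8][CH2:6]1`.

Read the drawings with me. The three-atom partner `[CH2:5]=[O+:1][O-:8]` is the same in both, with C5 at one end, O1 in the middle and O8 at the other end. O1 carries the formal plus charge and O8 the formal minus charge. The alkene supplies C9 and C6. What must happen? C5-C9 forms and O8-C6 forms. C5-O1 drops to a single bond, and C9-C6 drops to a single bond. The drawn product has a five-membered ring.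

Now, what did we change? The group on C9, and nothing else. Where does it sit? Directly on a reacting atom, one that gains a bond. In the acetoxy member an oxygen is attached to C9, and in the tert-butyl member a carbon bearing three methyl groups is attached there. You have three questions to keep open. What happens to the barrier? Does one new bond run ahead of the other? What charge sits on C9?

Before any energy, you need the convention: energies are given in electronic energy at ωB97M-V/def2-TZVP//B3LYP-D3(BJ)/def2-SVP in the gas phase, unless something else is named, and a barrier is counted from the separated molecules. Take the barrier, then. In the calculation, going from the tert-butyl member to the acetoxy member lowers the barrier in electronic energy above the separated molecules at ωB97M-V/def2-TZVP//B3LYP-D3(BJ)/def2-SVP in the gas phase by 2.0 kcal/mol, from -0.2 kcal/mol to -2.2 kcal/mol.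

Next, look at each transition state, with one definition in hand: by bond order is meant the Wiberg bond order in the IAO basis, by charge the IAO charge, at B3LYP-D3(BJ)/def2-SVP. Where on the path do they stand? The transition state is early in both members.

The group stands on C9. The bond to ask about is C5-C9, and you hold it against O8-C6 at the other alkene carbon. How do they compare in the tert-butyl member? There, C5-C9 and O8-C6 are about equally far along at the transition state of the tert-butyl member. And in the acetoxy member? Here, C5-C9 and O8-C6 are about equally far along at the transition state of the acetoxy member.

Now go to the atom carrying the group. The charge on C9 at the transition state of the tert-butyl member, -0.16 e, is more negative than that at the transition state of the acetoxy member, 0.00 e. And the remaining measures of the saddle point? The calculation has the two members are about the same in the mean share of their change in bond order that the two forming bonds have made, the charge on C5, the charge on O8, the charge on C6 and the synchronicity, all at the transition state.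

Where does the step end? The reaction energy in electronic energy between the separate, relaxed molecules of the two sides at ωB97M-V/def2-TZVP//B3LYP-D3(BJ)/def2-SVP in the gas phase for the tert-butyl member, -70.0 kcal/mol, and that for the acetoxy member, -70.9 kcal/mol, are about the same.

One more look at the barriers, this time from the geometry's own level, and you can judge for yourself: the barrier in electronic energy above the separated molecules at B3LYP-D3(BJ)/def2-SVP in the gas phase for the acetoxy member, -5.5 kcal/mol, is lower than that for the tert-butyl member, -3.7 kcal/mol.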